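In the reaction `Clc1cccc([N+:5](=[CH2:1])[CH-:10]/[CH:8]=[CH:2]\[CH3:9])c1>>Clc1cccc([N:5]([CH3:1])/[CH:10]=[CH:8]\[CH:2]=[CH2:9])c1`, the reactant's N5 bears the formal positive charge and carries three groups: a benzene ring with chlorine meta to N5, the methylene end C1 joined by a double bond, and C10, a carbon with one hydrogen and the formal negative charge. As drawn, from left to right, this step is a [1,6] shift of hydrogen from a methyl group, cis to the dipole on the far carbon of the vinyl group, to the methylene end of a vinyl azomethine ylide, giving an N-methyl-1-aminodiene. C10 is bonded to C8, C8 is joined to C2 by a double bond, and C2 bears the methyl carbon C9, which holds H9. The atoms C1, N5, C10, C8, C2 and C9 form an open chain with the two reacting carbons at its ends. The H9-C9 bond breaks and the H9-C1 bond forms. The N5-C1 bond drops to a single bond, and the C2-C8 bond drops to a single bond. The C8-C10 bond rises to a double bond, and the C9-C2 bond rises to a double bond. The product has a methyl group at C1 on an uncharged N5 and a terminal methylene group at C9.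

Gas phase, electronic energies, barriers from the reactant at its lowest located minimum; the geometries come from B3LYP-D3(BJ)/def2-SVP. This step's barrier reads 5.1 kcal/mol at B3LYP-D3(BJ)/def2-SVP and 7.2 kcal/mol at B3LYP-D3(BJ)/def2-TZVP, a move by +2.1 kcal/mol. The median move among 127 steps of its class computed alike is +2.2 kcal/mol; the middle eight tenths reach from +1.8 kcal/mol to +2.5 kcal/mol: this step lies inside that span. What to allow for on a next step of this class computed alike: 0.4 kcal/mol around the barrier at B3LYP-D3(BJ)/def2-SVP with the class's median added, as in eight of ten or more of these steps. Left as they are, this step's two barriers are 2.1 kcal/mol apart; the sum comes to 7.3 kcal/mol with the median, 0.1 kcal/mol away: within the allowance. This step is itself among the 127 steps counted.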